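`COc1ccc([N+:9]([BH3-:5])=[CH2:6])cc1`

What does replacing the 4-methoxyphenyl group on N9 by a 3,5-difluorophenyl group do to the barrier for moving H5 from boron to carbon, and what does the transition state look like in each case?

The step is drawn as `COc1ccc([N+:9]([BH3-:5])=[CH2:6])cc1>>COc1ccc([N:9]([BH2:5])[CH3:6])cc1` for the 4-methoxyphenyl member and as `Fc1cc(F)cc([N+:9]([BH3-:5])=[CH2:6])c1>>Fc1cc(F)cc([N:9]([BH2:5])[CH3:6])c1` for the 3,5-difluorophenyl member. In both, H5 leaves B5 and ends up on C6: H5-C6 forms, B5-H5 breaks, and C6-N9 drops to a single bond. The two members differ in one group, the aryl group on N9, and in nothing else. N9 is bonded to both B5 and C6, the two atoms between which H5 moves, and it keeps both of these neighbours as drawn. The change thus stands next to both ends of the hydrogen's path, while the methoxy group and the two fluorines stand on the ring, further off.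

Does the swap shift the barrier at all, and which way? Unless something else is named, barriers are counted from the reactant at its lowest located minimum and given in electronic energy, in the gas phase, at ωB97M-V/def2-TZVP//B3LYP-D3(BJ)/def2-SVP. For the barrier itself, from the 4-methoxyphenyl member to the 3,5-difluorophenyl member the barrier in electronic energy above the reactant at its lowest located minimum at ωB97M-V/def2-TZVP//B3LYP-D3(BJ)/def2-SVP in the gas phase goes down by 1.7 kcal/mol, from 27.5 kcal/mol to 25.8 kcal/mol.

Now the two transition states. The charges are IAO charges and the bond orders are of Wiberg's kind, in the IAO basis, at B3LYP-D3(BJ)/def2-SVP. The nitrogen that carries the aryl group is bonded to C6, the atom that receives H5. The bond to ask about next is H5-C6, then B5-H5. Has each come as far in one member as in the other? What charges do B5, H5 and C6 carry, and how evenly do the two bonds change? Across the two saddle points, the two members are about the same in the mean share of their change in bond order that the two forming and breaking bonds have made, the charge on B5, the charge on H5, the charge on C6 and the synchronicity, all at the transition state. For the place of the saddle point along the path, the transition state is early in both members.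

What remains is the end of the step, where the former H5 sits on C6 and the product `BN(C)c1ccc(OC)cc1` or `BN(C)c1cc(F)cc(F)c1` has formed. Here the reaction energy in electronic energy between the reactant and the product, each at its lowest located minimum at ωB97M-V/def2-TZVP//B3LYP-D3(BJ)/def2-SVP in the gas phase for the 4-methoxyphenyl member, -31.0 kcal/mol, is higher than that for the 3,5-difluorophenyl member, -34.0 kcal/mol.

A second look at the two barriers comes from the method used for the geometries: the barrier in electronic energy above the reactant at its lowest located minimum at B3LYP-D3(BJ)/def2-SVP in the gas phase for the 3,5-difluorophenyl member, 25.6 kcal/mol, is lower than that for the 4-methoxyphenyl member, 28.0 kcal/mol.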